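The forecaster had the two structures, the bonds that change, the level and the medium, and no number from the calculation. The reaction as drawn is `CO/[CH:1]=[CH:2]/[CH:7]=[CH:4]/C.FC[CH:9]=[O:3]>>CO[C@@H:1]1[CH:2]=[CH:7][C@H:4](C)[O:3][C@H:9]1CF`. The step drawn here, read from left to right, is a hetero-Diels-Alder reaction of a diene with a heterodienophile. Partner A is `C/[CH:4]=[CH:7]/[CH:2]=[CH:1]/OC`, which bears C1, C2, C4 and C7, and partner B is `[O:3]=[CH:9]CF`, which bears O3 and C9. In the drawing C1 bears the methoxy group, C4 bears the methyl group and C9 bears the fluoromethyl group. C1-C9 and C4-O3 form, C2-C7 rises to a double bond, and C1-C2, C7-C4 and C9-O3 drop to single bonds. The new ring holds C1, C2, C7, C4, O3 and C9, six atoms in all.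

From the structures, the methoxy group on C1 should make the diene electron-rich and should place the strongest nucleophilic character at the far end, C4. The forecaster reasoned that the fluoromethyl group would make C9 a stronger electrophile than the carbonyl carbon of a plain alkyl aldehyde. The matched pairing would join C9 to C4 and O3 to C1. The forecaster concluded that the path as drawn would mismatch the two ends, so the barrier should sit above that of the matched orientation. It reasoned that the methoxy group would still lower the ionization energy enough to keep the step accessible. For the lengths, the forecaster reasoned that the oxygen lone pairs and the polarised carbonyl would favour a late approach at the oxygen end, so C4-O3 should stay long at the transition state. It reasoned that cationic character at C1 would be stabilised as C1-C9 formed (a mistaken premise, since forming that bond puts the cationic character on C2 and C4), so C1-C9 should be tight at that point. The transition state as a whole should sit midway along the path, resembling neither end.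

The calculation starts from the same two molecules. The level is ωB97M-V/def2-TZVP//B3LYP-D3(BJ)/def2-SVP in the gas phase, the energies are given in electronic energy and a barrier is counted from the separated molecules, unless something else is named. Two orbital pairings are open to the partners, and the gap from the HOMO of partner A to the LUMO of partner B at B3LYP-D3(BJ)/def2-SVP, 4.2 eV, is smaller than the gap from the HOMO of partner B to the LUMO of partner A at B3LYP-D3(BJ)/def2-SVP, 7.2 eV. The question of height comes next. One figure for the climb is a barrier that comes to 20.2 kcal/mol above the separated molecules, in electronic energy at B3LYP-D3(BJ)/def2-SVP in the gas phase. This figure splits into distortion and interaction: the 28.0 kcal/mol of electronic energy to distort partner A, the 17.2 kcal/mol of electronic energy to distort partner B and the electronic interaction energy of -25.0 kcal/mol between them add up to the barrier of 20.2 kcal/mol in electronic energy above the separated molecules at B3LYP-D3(BJ)/def2-SVP in the gas phase. The step has a barrier that comes to 25.8 kcal/mol above the separated molecules, in electronic energy at ωB97M-V/def2-TZVP//B3LYP-D3(BJ)/def2-SVP in the gas phase. The blind forecast of 28.0 kcal/mol for the barrier in electronic energy above the separated molecules at ωB97M-V/def2-TZVP//B3LYP-D3(BJ)/def2-SVP in the gas phase was 2.2 kcal/mol too high. Beyond the saddle point lies the product, with a -25.6 kcal/mol reaction energy between the separate, relaxed molecules of the two sides, in electronic energy at ωB97M-V/def2-TZVP//B3LYP-D3(BJ)/def2-SVP in the gas phase.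

The geometry of the saddle point is the next matter. There the reacting atoms form a ring of six atoms, in the exo arrangement. This structure has a single imaginary frequency of 506i cm-1. The optimised structure has C1-C9 measuring 2.08 Å at the transition state. The forecast of 2.05 Å for C1-C9 was 0.03 Å too short, which counts as a hit. On the oxygen side the computed structure has C4-O3 measuring 1.98 Å. The forecast of 2.40 Å for C4-O3 was 0.42 Å too long. The finished ring has C1-C9 measuring 1.54 Å at the product end of the path and C4-O3 measuring 1.42 Å.

How far the electrons have moved is a separate question. The bond orders are of Wiberg's kind, in the IAO basis and the charges are IAO charges, at B3LYP-D3(BJ)/def2-SVP. The two new bonds stand at a C1-C9 bond order of 0.43 at the transition state and a C4-O3 bond order of 0.38. Within the four-carbon chain the saddle point has a C2-C7 bond order of 1.46, a C1-C2 bond order of 1.33 and a C7-C4 bond order of 1.39. The carbonyl unit has a C9-O3 bond order of 1.41. Between the two molecules, partner A has given up 0.27 e of charge at the transition state, and partner B has taken up 0.27 e of charge at the transition state. For the course of the path, along the path the bonds change in one stage, and along the path C1-C9 and C4-O3 change together. C1-C9 has made 45% of its change in bond order at the transition state, and C4-O3 has made 40% of its change in bond order. The two forming bonds have made 42% of their change in bond order on average. The blind forecast that the transition state would be central holds: this is a central transition state.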